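`COCC[S@H+:2][Si-:6](C)C`

As drawn, three atoms stand at the centre of this step, S2, H2 and Si6: `COCC[S@H+:2][Si-:6](C)C>>COCC[S:2][SiH:6](C)C`. On the left, S2 carries a methoxyethyl chain, H2 and Si6, and bears a positive formal charge. Si6 carries two methyl groups besides S2 and bears a negative formal charge. On the right, both formal charges are gone: S2 has two neighbours, the chain and Si6, and Si6 has four, the two methyl groups, S2 and the former H2.

The step drawn here, read from left to right, is a shift of a hydrogen from sulfur to silicon in the Lewis adduct of a silylene with a single thiol molecule, the second half of the insertion into the S-H bond, computed in the gas phase.

The drawing asks for two changes: Si6-H2 forms and S2-H2 breaks. S2 and Si6 are joined by a single bond on both sides. The drawing leaves several questions open. How far have the two changing bonds come at the saddle point, and does either stand apart from the other? Where does the saddle point lie between the two ends? Where does electron density go as H2 moves between the two heavy atoms? How high is the step, and where does it end?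

Geometry comes first. The reactant has S2-H2 at 1.35 Å at the reactant end of the path. The optimised saddle point has lengths of 1.71 Å for Si6-H2 and 1.60 Å for S2-H2 at the transition state. The product has Si6-H2 at 1.50 Å at the product end of the path.

For a measure of progress, by bond order is meant the Wiberg bond order in the IAO basis, by charge the IAO charge, at B3LYP-D3(BJ)/def2-SVP. In these terms, Si6-H2 has made 54% of its change in bond order at the transition state, and S2-H2 has made 53% of its change in bond order. At the transition state, Si6-H2 and S2-H2 are about equally far along. The saddle point also has Si6-S2 with a bond order of 0.67 at the transition state. The path runs in one stage, and the transition state is central.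

Si6 is drawn with the negative formal charge and S2 with the positive one. What do the computed charges show? For silicon, the calculation places 0.29 e on Si6 at the reactant end of the path and 0.51 e on Si6 at the transition state. For sulfur, it places 0.16 e on S2 at the reactant end of the path and -0.08 e on S2 at the transition state. The migrating hydrogen has 0.10 e on H2 at the reactant end of the path and 0.06 e on H2 at the transition state.

That leaves the energy. What follows is electronic energy at ωB97M-V/def2-TZVP on geometries from B3LYP-D3(BJ)/def2-SVP in the gas phase, with each barrier counted from the minimum at the reactant end of the path, wherever nothing else is named. The climb comes out as a 12.2 kcal/mol barrier above the minimum at the reactant end of the path, in electronic energy at ωB97M-V/def2-TZVP//B3LYP-D3(BJ)/def2-SVP in the gas phase. The step closes with a -55.7 kcal/mol reaction energy between the minima at the two ends of the path, in electronic energy at ωB97M-V/def2-TZVP//B3LYP-D3(BJ)/def2-SVP in the gas phase.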